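Reacting atoms as drawn, in `COC(=O)[N-:1][N+:6](C)=[CH2:3].N#CC[C:5]#[CH:8]>>COC(=O)[N:1]1[N:6](C)[CH2:3][CH:8]=[C:5]1CC#N`: N1 bears the ester group and the formal negative charge, and N6 bears a methyl group and the formal positive charge. C3 is an unsubstituted methylene end, joined to N6 by a double bond. The three-atom chain has N1 and C3 as its ends, with N6 in the middle. On the other partner, C8 is the terminal alkyne carbon and still has its hydrogen, while C5 is the internal alkyne carbon and bears a methylene group that carries the cyano group.

The step drawn here, read from left to right, is a 1,3-dipolar cycloaddition of an azomethine imine to an alkyne.

The left side holds two molecules: `[CH2:3]=[N+:6](C)[N-:1]C(=O)OC`, overall neutral despite its two formal charges, and the open-chain `[CH:8]#[C:5]CC#N`. The right side holds one molecule, `COC(=O)[N:1]1[C:5](CC#N)=[CH:8][CH2:3][N:6]1C`, a five-membered ring with two nitrogens side by side and one carbon-carbon double bond. Two bonds are new on the product side. C3-C8 forms between the methylene end and the terminal alkyne carbon, and N1-C5 forms between the ester-bearing nitrogen and the internal alkyne carbon. No bond is lost outright. C3-N6 drops to a single bond, and the triple bond C8-C5 becomes a double bond. The formal charges on N1 and N6 are gone in the drawn product.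

A reaction energy here is the product side's energy less the reactant side's, taken between the separate, relaxed molecules of the two sides; throughout this class two molecules become one; a single level serves throughout, B3LYP-D3(BJ)/def2-SVP in the gas phase, for geometries and harmonic frequencies too; free energies are for ideal gases at 298.15 K, each species at 1 atm. The electronic reaction energy of this step, -72.5 kcal/mol, becomes -54.6 kcal/mol in free energy: the correction amounts to +17.9 kcal/mol. The entropy term alone comes to +14.5 kcal/mol: the product is one molecule where two moved and turned freely, and that motion is now vibration; the rest of the correction, +3.4 kcal/mol, is zero-point energy and thermal enthalpy. Taking every class together, over 22,021 computed steps in which two molecules become one, none larger than 28 non-hydrogen atoms, the corrections centre on a median of +18.1 kcal/mol, with four in five between +16.1 kcal/mol and +19.7 kcal/mol; without a class to go by, the estimate is the electronic reaction energy plus 18.1 kcal/mol, give or take 2.0 kcal/mol. That count is mostly of cycloadditions, though, and a whole class of any kind can lie outside its margin, often at about 15 kcal/mol. In this one class 137 steps are counted: median correction +18.1 kcal/mol, four fifths of them between +16.6 kcal/mol and +19.4 kcal/mol; the step told here stands inside that range. On a further step of the class the estimate of the reaction energy in free energy is its electronic reaction energy plus 18.1 kcal/mol, give or take 1.5 kcal/mol (how far that range reaches from its median); such a margin covers the correction alone and says nothing of how accurate either reaction energy is. For this step the count of molecules alone leads to -54.4 kcal/mol, the calculation to -54.6 kcal/mol: a gap of 0.2 kcal/mol, inside the count's margin of 2.0 kcal/mol. The class's rule, worked likewise: -72.5 kcal/mol plus 18.1 kcal/mol gives -54.4 kcal/mol, 0.2 kcal/mol from the computed -54.6 kcal/mol, inside the class's margin of 1.5 kcal/mol; here the two rules come equally near.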